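Bonds to track in `O=C(C(F)(F)F)[C:1]1=[CH:8][C@H:7]2[CH:2]=[CH:3][C@@H:10]1[CH2:5][CH2:9]2>>O=C(C(F)(F)F)[c:1]1[cH:8][cH:7][cH:2][cH:3][cH:10]1.[CH2:5]=[CH2:9]`: C7-C9 and C10-C5 break, and no bond forms between atoms that start unbonded. C7 and C10 are the bridgeheads, and C5 and C9 make up the two-carbon bridge between them. C5-C9 rises to a double bond, and that bridge leaves as `C=C`. The six-membered ring through C1, C8, C7, C2, C3 and C10 stays intact and ends as the ring of `O=C([c:1]1[cH:8][cH:7][cH:2][cH:3][cH:10]1)C(F)(F)F`. Inside it, C7-C8, C7-C2, C1-C10 and C10-C3 gain double-bond character, while C8-C1 and C3-C2 start as the two drawn double bonds and give some of that character up. C1 carries the carbonyl with the trifluoromethyl group, and no bond of that group is on my list of changes.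

The step drawn here, read from left to right, is a retro-Diels-Alder loss of an alkene from a bicyclooctadiene to an arene.

Open questions for later me: how high is the saddle point, what is the reaction energy, and how far do these two numbers differ from level to level? The saddle point and the minima on both sides were optimised at B3LYP-D3(BJ)/def2-SVP, and every other level here is a single point on those geometries. The level is B3LYP-D3(BJ)/def2-SVP in the gas phase and the energies are given in electronic energy, unless something else is named; a barrier is counted from the reactant at its lowest located minimum.

Start with the geometry's own level, where the calculation has a 29.0 kcal/mol barrier in electronic energy above the reactant at its lowest located minimum at B3LYP-D3(BJ)/def2-SVP in the gas phase. Beside it stands a 0.5 kcal/mol reaction energy in electronic energy between the separate, relaxed molecules of the two sides at B3LYP-D3(BJ)/def2-SVP in the gas phase.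

What happens to these figures if the functional stays and the basis set changes? That single point gives a 28.8 kcal/mol barrier in electronic energy above the reactant at its lowest located minimum at B3LYP-D3(BJ)/6-31G(d)//B3LYP-D3(BJ)/def2-SVP in the gas phase, and the reaction side reads a 0.6 kcal/mol reaction energy in electronic energy between the separate, relaxed molecules of the two sides at B3LYP-D3(BJ)/6-31G(d)//B3LYP-D3(BJ)/def2-SVP in the gas phase. Set against B3LYP-D3(BJ)/def2-SVP, B3LYP-D3(BJ)/6-31G(d)//B3LYP-D3(BJ)/def2-SVP moves the barrier, counted from the reactant at its lowest located minimum, by 0.2 kcal/mol, which counts as about the same, both in electronic energy in the gas phase.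

Staying on that basis set, I go through the other functionals in turn. The first entry is a 30.0 kcal/mol barrier in electronic energy above the reactant at its lowest located minimum at B3LYP/6-31G(d)//B3LYP-D3(BJ)/def2-SVP in the gas phase, paired with a -6.5 kcal/mol reaction energy in electronic energy between the separate, relaxed molecules of the two sides at B3LYP/6-31G(d)//B3LYP-D3(BJ)/def2-SVP in the gas phase. Set against B3LYP-D3(BJ)/def2-SVP, B3LYP/6-31G(d)//B3LYP-D3(BJ)/def2-SVP moves the barrier, counted from the reactant at its lowest located minimum, by 1.0 kcal/mol, which counts as about the same, both in electronic energy in the gas phase.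

The next entry on that basis set is a 34.6 kcal/mol barrier in electronic energy above the reactant at its lowest located minimum at M06-2X/6-31G(d)//B3LYP-D3(BJ)/def2-SVP in the gas phase, and its partner is a 5.9 kcal/mol reaction energy in electronic energy between the separate, relaxed molecules of the two sides at M06-2X/6-31G(d)//B3LYP-D3(BJ)/def2-SVP in the gas phase. Set against B3LYP-D3(BJ)/def2-SVP, M06-2X/6-31G(d)//B3LYP-D3(BJ)/def2-SVP raises the barrier, counted from the reactant at its lowest located minimum, by 5.6 kcal/mol, both in electronic energy in the gas phase.

One more functional remains, back on the basis set of the geometry's own level. Its single point gives a 37.9 kcal/mol barrier in electronic energy above the reactant at its lowest located minimum at ωB97X-D/def2-SVP//B3LYP-D3(BJ)/def2-SVP in the gas phase, and next to that I note a 7.3 kcal/mol reaction energy in electronic energy between the separate, relaxed molecules of the two sides at ωB97X-D/def2-SVP//B3LYP-D3(BJ)/def2-SVP in the gas phase. Set against B3LYP-D3(BJ)/def2-SVP, ωB97X-D/def2-SVP//B3LYP-D3(BJ)/def2-SVP raises the barrier, counted from the reactant at its lowest located minimum, by 8.9 kcal/mol, both in electronic energy in the gas phase.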